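`O=[C:1]=[CH:4]F.O=[C:2]=[CH:7]C(F)(F)F`

Which of the bonds C4-C2, C1-C7, C4-C1 and C7-C2 have to be made, and which have to be broken, in `O=[C:1]=[CH:4]F.O=[C:2]=[CH:7]C(F)(F)F>>O=[C:1]1[C@H:4](F)[C:2](=O)[C@@H:7]1C(F)(F)F`?

The step drawn here, read from left to right, is a [2+2] cycloaddition of two ketenes to a cyclobutane-1,3-dione.

What are the two molecules? The one drawn as `O=[C:1]=[CH:4]F` is fluoroketene. Its C1 is the central carbon of the ketene unit, with a double bond to oxygen and a double bond to C4, and C4 bears one fluorine and one hydrogen. The one drawn as `O=[C:2]=[CH:7]C(F)(F)F` is trifluoromethylketene. Its C2 has the same place, with a double bond to oxygen and a double bond to C7, and C7 bears the trifluoromethyl group and one hydrogen.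

Which bonds are made? Two carbon-carbon bonds join the molecules, and each links the central carbon of one ketene to the substituted carbon of the other. C4-C2 forms between the fluorine-bearing carbon and the central carbon of trifluoromethylketene. C1-C7 forms between the central carbon of fluoroketene and the carbon that bears the trifluoromethyl group.

What is given up? No atom leaves either molecule, and every link drawn in the reactants is still there in the product. C4-C1 drops to a single bond. C7-C2 drops to a single bond.

What is new in the product? The structure `O=[C:1]1[C@H:4](F)[C:2](=O)[C@@H:7]1C(F)(F)F` holds a four-membered ring of carbon atoms, running C1, C4, C2, C7 and back to C1. C1 and C2 are ring ketone carbons, each bearing its oxygen, and they have no bond to each other. C4 now bears fluorine and hydrogen on the ring, and C7 bears the trifluoromethyl group and hydrogen.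

Counted from the separated molecules; in this class two molecules meet at the saddle point; all at B3LYP-D3(BJ)/def2-SVP in the gas phase, the geometries and harmonic frequencies too.

Zero-point energy is what a molecule's vibrations keep at absolute zero; a barrier takes in its change from starting point to saddle point.

The barrier goes from 9.9 kcal/mol in electronic energy to 11.1 kcal/mol with zero-point energy: by +1.2 kcal/mol.

Over 99 counted reactions of the class: a median of +1.2 kcal/mol, +0.7 kcal/mol to +1.7 kcal/mol for four in five.

Among these reactions a correction of +1.2 kcal/mol brought the electronic barrier to the one with zero-point energy, within a margin of 0.5 kcal/mol, in at least four cases in five.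

Here: 11.1 kcal/mol by the sum, 11.1 kcal/mol by the calculation: 0.0 kcal/mol apart, inside the margin.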